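`Fc1ccccc1[C:3]#[N+:1][S-:9].c1coc([CH:2]=[CH2:5])n1`

Look at the two reactants as they are drawn. On one side, C3 carries a benzene ring with a fluorine on the ring carbon next to the point of attachment. C3 is triply bonded to N1, N1 holds a formal plus charge, and S9 at the end of the chain holds a formal minus charge. On the other side, C2 carries an oxazole ring, attached through the ring carbon that sits between oxygen and nitrogen, and C2 is doubly bonded to C5, a bare methylene end. Here is the whole change: `Fc1ccccc1[C:3]#[N+:1][S-:9].c1coc([CH:2]=[CH2:5])n1>>Fc1ccccc1[C:3]1=[N:1][S:9][CH2:5][C@H:2]1c1ncco1`. As drawn, from left to right, this step is a 1,3-dipolar cycloaddition of a nitrile sulfide to an alkene.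

Now count what changes. Two bonds form, C3-C2 and S9-C5. C2-C5 drops to a single bond, and C3-N1, triple on the left, is drawn double on the right. What do you get? A five-membered ring made of C3, N1, S9, C5 and C2, with the oxazole ring on C2 and the fluorinated benzene ring on C3.

Where was the saddle point of this step found? At B3LYP-D3(BJ)/def2-SVP, in the gas phase: the saddle point and the minima on both sides were optimised there. You have three other levels, B3LYP/6-31G(d), M06-2X/def2-TZVP and ωB97X-D/def2-TZVP, and each is a single point on those geometries. Two questions are open for you. What does each of these levels do to the barrier of this one saddle point? And how high is the barrier at each?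

One convention comes in now: barriers are counted from the separated molecules; unless something else is named they are given in electronic energy, in the gas phase, at B3LYP-D3(BJ)/def2-SVP.

Take the shifts one at a time. For the first single point, going from B3LYP-D3(BJ)/def2-SVP to B3LYP/6-31G(d)//B3LYP-D3(BJ)/def2-SVP, in electronic energy in the gas phase, raises the barrier, counted from the separated molecules, by 11.8 kcal/mol. For the second, going from B3LYP-D3(BJ)/def2-SVP to M06-2X/def2-TZVP//B3LYP-D3(BJ)/def2-SVP, in electronic energy in the gas phase, raises the barrier, counted from the separated molecules, by 6.1 kcal/mol. For the third, going from B3LYP-D3(BJ)/def2-SVP to ωB97X-D/def2-TZVP//B3LYP-D3(BJ)/def2-SVP, in electronic energy in the gas phase, raises the barrier, counted from the separated molecules, by 6.4 kcal/mol.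

How high, then, is the barrier itself? The calculation finds a 2.6 kcal/mol barrier in electronic energy above the separated molecules at B3LYP-D3(BJ)/def2-SVP in the gas phase. The first single point gives a 14.4 kcal/mol barrier in electronic energy above the separated molecules at B3LYP/6-31G(d)//B3LYP-D3(BJ)/def2-SVP in the gas phase. The second gives an 8.6 kcal/mol barrier in electronic energy above the separated molecules at M06-2X/def2-TZVP//B3LYP-D3(BJ)/def2-SVP in the gas phase. The third gives an 8.9 kcal/mol barrier in electronic energy above the separated molecules at ωB97X-D/def2-TZVP//B3LYP-D3(BJ)/def2-SVP in the gas phase.

And the whole step, from the two reactants to the ring? Your starting entry is a reaction energy in electronic energy between the separate, relaxed molecules of the two sides at B3LYP-D3(BJ)/def2-SVP in the gas phase that comes to -40.2 kcal/mol. The first single point has a reaction energy in electronic energy between the separate, relaxed molecules of the two sides at B3LYP/6-31G(d)//B3LYP-D3(BJ)/def2-SVP in the gas phase that comes to -31.3 kcal/mol. The second has a reaction energy in electronic energy between the separate, relaxed molecules of the two sides at M06-2X/def2-TZVP//B3LYP-D3(BJ)/def2-SVP in the gas phase that comes to -42.3 kcal/mol. The third has a reaction energy in electronic energy between the separate, relaxed molecules of the two sides at ωB97X-D/def2-TZVP//B3LYP-D3(BJ)/def2-SVP in the gas phase that comes to -44.1 kcal/mol.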